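The carbodiimide `C(=NC1OCCO1)=NC1OCCO1` bears a dioxolane ring on each of its two nitrogens, attached through the ring carbon that lies between the two ring oxygens. Each of these rings has five members: two oxygens, that carbon and two methylene groups. The partner is formic acid `O=CO`, whose carbon carries one hydrogen, a carbonyl oxygen and a hydroxyl group. As drawn, the reaction is `C1COC([N:4]=[C:2]=[N:7]C2OCCO2)O1.[O:8]=[CH:6][OH:10]>>C1COC([NH:4]/[C:2](=[N:7]/C2OCCO2)[O:8][CH:6]=[O:10])O1`. As drawn, from left to right, this step is an addition of a carboxylic acid to a carbodiimide over a ring of six, giving the O-acylisourea. In the labelled carbodiimide, C2 is the central carbon, with one double bond to N4 and another to N7. In the acid, O8 is the carbonyl oxygen on C6, and O10 is the hydroxyl oxygen, which holds H10. The product `C1COC([NH:4]/[C:2](=[N:7]/C2OCCO2)[O:8][CH:6]=[O:10])O1` is a single molecule that contains all the atoms of both reactants. Two bonds form and one breaks. H10 passes from O10 to N4: the N-H bond N4-H10 forms, and O10-H10 is lost. The new bond C2-O8 joins the acid to the central carbon of the carbodiimide. N4-C2 drops to a single bond, O8-C6 drops to a single bond, and C6-O10 rises to a double bond. In the product, O10 is the carbonyl oxygen of the formyl group, and O8 links that group to C2. The other two neighbours of C2 in the product are N4, which bears the former H10 and one dioxolane ring, and N7, bound by a double bond and bearing the second ring. All energies are electronic energies in the gas phase; by reaction energy is meant the difference between the separate, relaxed molecules of the two sides; one set of geometries, optimised at B3LYP-D3(BJ)/def2-SVP, serves both levels. This step's reaction energy reads -18.7 kcal/mol at B3LYP-D3(BJ)/def2-SVP and -12.5 kcal/mol at B3LYP-D3(BJ)/def2-TZVP: a shift of +6.2 kcal/mol. Over 71 counted steps of this class, the shift has its median at +6.5 kcal/mol; +6.1 kcal/mol to +7.3 kcal/mol holds eight of ten; among those counted, this step lies inside that span. With a further step of this class in hand, its reaction energy at B3LYP-D3(BJ)/def2-SVP plus 6.5 kcal/mol stands for the one at B3LYP-D3(BJ)/def2-TZVP, allowing 0.8 kcal/mol (how far that span reaches from its median); such a margin covers the move from one level to the other and says nothing of the error left at the second. Worked on this step, -18.7 kcal/mol plus 6.5 kcal/mol makes -12.2 kcal/mol; the calculation at B3LYP-D3(BJ)/def2-TZVP has -12.5 kcal/mol; the two values lie 0.3 kcal/mol apart, inside the margin; if the 6.5 kcal/mol is left out, the gap comes to 6.2 kcal/mol.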